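`C=CC[N+:9](=[CH2:8])[O-:6].FC(F)(F)[CH:7]=[CH2:1]`

Two bonds have to be made here: C8-C1 forms between the methylene carbon of `C=CC[N+:9](=[CH2:8])[O-:6]` and the unsubstituted end of the alkene `FC(F)(F)[CH:7]=[CH2:1]`, and O6-C7 forms between the oxygen and the alkene carbon that carries the trifluoromethyl group. No bond is cut outright. As drawn, C8-N9 drops to a single bond and C1-C7 drops to a single bond, while the formal charges on N9 and O6 disappear. The product `C=CC[N:9]1[CH2:8][CH2:1][C@H:7](C(F)(F)F)[O:6]1` is a saturated ring of five atoms, O6, N9, C8, C1 and C7, with the allyl group still on nitrogen and its own double bond untouched.

At the saddle point the reacting atoms form a ring of five atoms, and the approach is the exo one. That structure, like the minima on both sides of it, was optimised at B3LYP-D3(BJ)/def2-SVP in the gas phase. All other levels are energy evaluations on those same structures.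

For somebody who wants to use such a number, the questions are practical. How high is the barrier at the level that supplied the structures? What does each of the other levels make of the same saddle point? And by how much does each differ from the starting value?

A word on bookkeeping before any energy: barriers are counted from the separated molecules; unless something else is named they are given in electronic energy, in the gas phase, at B3LYP-D3(BJ)/def2-SVP.

For the approach of the two molecules the calculation finds a 3.2 kcal/mol barrier in electronic energy above the separated molecules at B3LYP-D3(BJ)/def2-SVP in the gas phase. The same functional taken in its plain form, with the same basis set, returns a 10.2 kcal/mol barrier in electronic energy above the separated molecules at B3LYP/def2-SVP//B3LYP-D3(BJ)/def2-SVP in the gas phase. Next in the list is an 8.8 kcal/mol barrier in electronic energy above the separated molecules at B3LYP-D3(BJ)/def2-TZVP//B3LYP-D3(BJ)/def2-SVP in the gas phase. Then comes a 5.4 kcal/mol barrier in electronic energy above the separated molecules at ωB97X-D/def2-SVP//B3LYP-D3(BJ)/def2-SVP in the gas phase. The remaining level yields an 8.8 kcal/mol barrier in electronic energy above the separated molecules at ωB97M-V/def2-TZVP//B3LYP-D3(BJ)/def2-SVP in the gas phase.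

The reaction energies get the same treatment. Ring closure at the level of the geometries has a reaction energy in electronic energy between the separate, relaxed molecules of the two sides at B3LYP-D3(BJ)/def2-SVP in the gas phase that comes to -34.5 kcal/mol. Beside it stands a reaction energy in electronic energy between the separate, relaxed molecules of the two sides at B3LYP/def2-SVP//B3LYP-D3(BJ)/def2-SVP in the gas phase that comes to -29.0 kcal/mol. The third entry is a reaction energy in electronic energy between the separate, relaxed molecules of the two sides at B3LYP-D3(BJ)/def2-TZVP//B3LYP-D3(BJ)/def2-SVP in the gas phase that comes to -26.9 kcal/mol. The fourth is a reaction energy in electronic energy between the separate, relaxed molecules of the two sides at ωB97X-D/def2-SVP//B3LYP-D3(BJ)/def2-SVP in the gas phase that comes to -41.0 kcal/mol. The fifth is a reaction energy in electronic energy between the separate, relaxed molecules of the two sides at ωB97M-V/def2-TZVP//B3LYP-D3(BJ)/def2-SVP in the gas phase that comes to -37.5 kcal/mol.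

Now the differences in the barrier, in the same order of levels. Set against B3LYP-D3(BJ)/def2-SVP, B3LYP/def2-SVP//B3LYP-D3(BJ)/def2-SVP raises the barrier, counted from the separated molecules, by 6.9 kcal/mol, both in electronic energy in the gas phase. Set against B3LYP-D3(BJ)/def2-SVP, B3LYP-D3(BJ)/def2-TZVP//B3LYP-D3(BJ)/def2-SVP raises the barrier, counted from the separated molecules, by 5.6 kcal/mol, both in electronic energy in the gas phase. Set against B3LYP-D3(BJ)/def2-SVP, ωB97X-D/def2-SVP//B3LYP-D3(BJ)/def2-SVP raises the barrier, counted from the separated molecules, by 2.1 kcal/mol, both in electronic energy in the gas phase. Set against B3LYP-D3(BJ)/def2-SVP, ωB97M-V/def2-TZVP//B3LYP-D3(BJ)/def2-SVP raises the barrier, counted from the separated molecules, by 5.5 kcal/mol, both in electronic energy in the gas phase.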